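`O=C1CC[N+:2](=[CH2:6])[N-:4]1.COC(=O)[CH:5]=[CH2:3]`

The ring carbonyl group stands on N4 and the methoxycarbonyl group stands on C5 in `O=C1CC[N+:2](=[CH2:6])[N-:4]1.COC(=O)[CH:5]=[CH2:3]>>COC(=O)[C@@H:5]1[CH2:6][N:2]2CCC(=O)[N:4]2[CH2:3]1`. As drawn, from left to right, this step is a 1,3-dipolar cycloaddition of an azomethine imine to an alkene.

What is each molecule? The azomethine imine `[CH2:6]=[N+:2]1CCC(=O)[N-:4]1` is a five-membered ring with two adjacent nitrogen atoms, one carbonyl carbon and two methylene carbons. N2 carries the formal positive charge and a double bond to the methylene carbon C6 outside the ring, and N4 carries the formal negative charge. The alkene `[CH2:3]=[CH:5]C(=O)OC` has the double bond C5-C3, with C3 a terminal methylene carbon and C5 bearing one hydrogen.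

Which bonds change? Two bonds form: C6-C5 and N4-C3. C6-N2 drops to a single bond, and C5-C3 drops to a single bond.

What does the product look like? In `COC(=O)[C@@H:5]1[CH2:6][N:2]2CCC(=O)[N:4]2[CH2:3]1`, two five-membered rings share both nitrogen atoms, and neither nitrogen carries a formal charge. C6 and C3 are each a methylene carbon joining a nitrogen to C5. C5 bears the methoxycarbonyl group and one hydrogen, and it is drawn as a stereocentre.

The barriers told here are electronic energies, all at B3LYP-D3(BJ)/def2-SVP; the geometries are those optimised in the gas phase, and a solvent model enters by single-point energies on them; each barrier stands above the separated molecules. This step's barrier stands at 4.6 kcal/mol in a conductor-like polarizable continuum model of acetonitrile and at 3.4 kcal/mol in the SMD (solvation model based on density) continuum model of acetonitrile; the shift with the change of model is -1.2 kcal/mol. Looking at all 247 counted steps of this class, the same change of model shifts the barrier by -0.7 kcal/mol in the median, and by -1.2 kcal/mol to -0.4 kcal/mol in eight of ten; this step is one of the counted; it lies at the lower edge of that span. For a further step that belongs to this class, its barrier in the conductor-like model of acetonitrile less 0.7 kcal/mol stands for the one in the SMD model of acetonitrile, in most cases within 0.5 kcal/mol, the farthest that the span runs from its median; what the margin covers is the shift's spread among the counted steps, not a model's error; more than half of the median shift is margin here (0.5 kcal/mol of 0.7 kcal/mol): the direction carries to a further step, the size much less so. Carried out on this step, the rule gives 4.6 kcal/mol less 0.7 kcal/mol, that is 3.9 kcal/mol, and the calculation in the SMD model of acetonitrile has 3.4 kcal/mol, so that 0.5 kcal/mol lies between the two, inside the margin; the barrier in the conductor-like model of acetonitrile, left as it is, lies 1.2 kcal/mol from the value computed in the SMD model of acetonitrile.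

How often such an estimate holds was counted on some computed cases of the class; for further cases it may hold less often.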